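What can be read off the drawing before any energy is asked for? In `C[N+:6](=[CH2:2])[N-:5]C(=O)c1ccccc1` the methylene carbon C2 is doubly bonded to N6. N6 carries a methyl group and a formal positive charge, and N5 next to it carries a benzoyl group and a formal negative charge. In `CO[C:8]#[CH:3]` the two alkyne carbons differ: C8 carries a methoxy group and C3 carries a hydrogen. The drawing leaves open which alkyne carbon meets which end of the other molecule, and that allows two pairings.

One pairing is `C[N+:6](=[CH2:2])[N-:5]C(=O)c1ccccc1.CO[C:8]#[CH:3]>>CO[C:8]1=[CH:3][CH2:2][N:6](C)[N:5]1C(=O)c1ccccc1`, the path called substituted carbon at nitrogen: C2-C3 forms, N5-C8 forms, and the product is `COC1=CCN(C)N1C(=O)c1ccccc1`. The other is `C[N+:6](=[CH2:2])[N-:5]C(=O)c1ccccc1.CO[C:8]#[CH:3]>>CO[C:8]1=[CH:3][N:5](C(=O)c2ccccc2)[N:6](C)[CH2:2]1`, the path called substituted carbon at carbon: C2-C8 forms, N5-C3 forms, and the product is `CO[C:8]1=[CH:3][N:5](C(=O)c2ccccc2)[N:6](C)[CH2:2]1`. In both, C2-N6 drops to a single bond, and C3-C8, triple as drawn, stands as a double bond in the product. Each product drawn holds a five-membered ring of three carbons and two nitrogens.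

What might one guess from these groups alone? The forecaster reasoned that the benzoyl group would pull density from N5. The forecaster reasoned that C2 would then be the electrophilic site. The forecaster thought that the oxygen lone pair of the methoxy group would push density into the triple bond. C3 should then be the nucleophilic carbon, and C8 should be the carbon best able to bear positive character. The forecaster argued that joining C3 to C2 would pair the nucleophilic carbon with the electrophilic one. The forecaster reasoned that the methoxy oxygen would stabilise the charge developing on C8. The forecaster argued that the other pairing would invert the natural polarity of both partners. The forecaster expected that the substituted carbon at nitrogen path would have the lower barrier. The forecaster expected that the gap would be clear enough to put a figure on.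

Unless something else is named, an energy here is an electronic energy at ωB97M-V/def2-TZVP on geometries from B3LYP-D3(BJ)/def2-SVP in the gas phase and a barrier is counted from the separated molecules. On the ordering of the two barriers, the blind forecast that the substituted carbon at nitrogen path would have the lower barrier holds: the barrier in electronic energy above the separated molecules at ωB97M-V/def2-TZVP//B3LYP-D3(BJ)/def2-SVP in the gas phase on the substituted carbon at nitrogen path, 8.5 kcal/mol, is lower than that on the substituted carbon at carbon path, 12.5 kcal/mol. The blind forecast of 4.0 kcal/mol for the gap by which the substituted carbon at nitrogen path would lie below the other, both barriers taken in electronic energy above the separated molecules at ωB97M-V/def2-TZVP//B3LYP-D3(BJ)/def2-SVP in the gas phase, came out exactly right, which counts as a hit.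

Stated directly for the two paths, the barrier in electronic energy above the separated molecules at ωB97M-V/def2-TZVP//B3LYP-D3(BJ)/def2-SVP in the gas phase of the substituted carbon at nitrogen path lies 4.0 kcal/mol below that of the substituted carbon at carbon path, and the substituted carbon at nitrogen path is favoured over the substituted carbon at carbon path, of the paths computed.

A barrier by itself says nothing of what the saddle points look like, and a careful reader will want to know that too. Bond orders are Wiberg bond orders in the IAO basis, at B3LYP-D3(BJ)/def2-SVP. With that settled, where on the way from reactants to product does each saddle point stand? The transition state is early in both paths.

What stands behind that statement, bond by bond? C2-C3 has made 34% of its change in bond order at the transition state of the substituted carbon at nitrogen path, and N5-C8 has made 13% of its change in bond order. That leaves the question of how the two bonds compare within this path. At the transition state of the substituted carbon at nitrogen path, C2-C3 is further along than N5-C8.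

The rival path has to be read on its own terms. C2-C8 has made 30% of its change in bond order at the transition state of the substituted carbon at carbon path, while N5-C3 has made 20% of its change in bond order.

Set side by side, the two saddle points raise two further questions: how much bond change has happened overall, and how evenly is it shared between the two new bonds? On the overall share, the mean share of their change in bond order that the two forming bonds have made at the transition state of the substituted carbon at carbon path, 25%, and that at the transition state of the substituted carbon at nitrogen path, 23%, are about the same. On the sharing, the synchronicity at the transition state of the substituted carbon at carbon path, 0.80, is larger than that at the transition state of the substituted carbon at nitrogen path, 0.54.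

What of the two products, measured against the separate molecules? The reaction energy in electronic energy between the separate, relaxed molecules of the two sides at ωB97M-V/def2-TZVP//B3LYP-D3(BJ)/def2-SVP in the gas phase on the substituted carbon at carbon path, -67.6 kcal/mol, is lower than that on the substituted carbon at nitrogen path, -66.4 kcal/mol.

One check remains, on the barriers themselves: the barrier in electronic energy above the separated molecules at B3LYP-D3(BJ)/def2-SVP in the gas phase on the substituted carbon at carbon path, 7.9 kcal/mol, is higher than that on the substituted carbon at nitrogen path, 3.4 kcal/mol.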